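Here are the bonds you have to account for, class, in this drawing: `C[C:8]([C-:2](C#N)[N+:5](c1ccc(F)cc1)=[CH2:6])=[O:4]>>C[C:8]1=[C:2](C#N)[N:5](c2ccc(F)cc2)[CH2:6][O:4]1`. C6-O4 forms, and it is the one new bond. No bond is drawn as breaking. N5-C6 drops to a single bond and C8-O4 drops to a single bond, while C2-C8 rises to a double bond.

Let us read the left side together. N5 bears the formal positive charge, and it is bonded to three carbons: C2, C6 and a carbon of the fluorinated aryl ring. C6 is a methylene end, double-bonded to N5. C2 bears the formal negative charge, and it carries the cyano group and C8. C8 carries a methyl group and the doubly bonded O4. So C6 and O4 are the two atoms that the new bond joins.

Now the right side. The product `C[C:8]1=[C:2](C#N)[N:5](c2ccc(F)cc2)[CH2:6][O:4]1` has a five-membered ring with one nitrogen and one oxygen in it. You will see C6 standing between N5 and O4, and the ring's double bond runs between C2 and C8. The cyano group stays on C2 and the methyl group on C8. Both formal charges are gone.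

The step drawn here, read from left to right, is a ring closure of an acyl azomethine ylide to a 4-oxazoline.

Now you can put the calculation to work, and you need two conventions for that. Unless something else is named, barriers are counted from the minimum at the reactant end of the path and given in electronic energy, in the gas phase, at B3LYP-D3(BJ)/def2-SVP. For the bonds, the bond orders are of Wiberg's kind, in the IAO basis. Along the path the bonds change in one stage.

Keep your eye on C6 and O4. The point at 25% of the stretch of the path in which the bonds change has an electronic energy at B3LYP-D3(BJ)/def2-SVP in the gas phase of 5.4 kcal/mol above the minimum at the reactant end of the path, with 2.30 Å for C6-O4 (bond order 0.20).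

Where does the transition state lie? The transition state lies at 48% of the stretch of the path in which the bonds change. How high is it? The calculation gives a barrier of 6.3 kcal/mol above the minimum at the reactant end of the path, in electronic energy at B3LYP-D3(BJ)/def2-SVP in the gas phase. Right beside it stands a barrier of 4.9 kcal/mol above the minimum at the reactant end of the path, in electronic energy at ωB97M-V/def2-TZVP//B3LYP-D3(BJ)/def2-SVP in the gas phase.

Is this transition state early or late? Judged by how far the bond change has come at the transition state, 32% (under 40% early, over 60% late), the transition state is early; the per cent of the stretch says where it lies on the way, which is another measure. And where does C6-O4 reach the middle of its change? C6-O4 reaches half of its change at 63% of the stretch of the path in which the bonds change.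

Look at C6-O4 once more. The point at 73% of the stretch of the path in which the bonds change has an electronic energy at B3LYP-D3(BJ)/def2-SVP in the gas phase of 3.2 kcal/mol above the minimum at the reactant end of the path, with 1.78 Å for C6-O4 (bond order 0.63).

At 73% of that stretch the path is not yet at its end: the energy there lies 11.0 kcal/mol above the minimum at the product end of the path. The step has a reaction energy of -7.8 kcal/mol between the minima at the two ends of the path, in electronic energy at B3LYP-D3(BJ)/def2-SVP in the gas phase.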